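`CCOC(=O)c1ccc(/[N:3]=[CH:4]/[C:9](C)=[N+:1]=[N-:8])cc1`

Which bonds have to be made and broken among N3, C4, C9, N1 and N8? Read them off the drawn step: `CCOC(=O)c1ccc(/[N:3]=[CH:4]/[C:9](C)=[N+:1]=[N-:8])cc1>>CCOC(=O)c1ccc(-[n:3]2[cH:4][c:9](C)[n:1][n:8]2)cc1`. The step drawn here, read from left to right, is a ring closure of an alpha-diazoimine to a 1,2,3-triazole. Take the left side. The reactant is an ethyl benzoate with a nitrogen substituent para to the ester group, and that nitrogen is N3. N3 is double-bonded to C4, which bears one hydrogen, and this is the imine part of the molecule. C4 is joined by a single bond to C9. What sits on C9? A methyl group and the diazo unit: C9 is double-bonded to N1, which carries a formal plus charge, and N1 is double-bonded to the terminal N8, which carries a formal minus charge and no other group. Now the right side. The product is a neutral aryl triazole, and its five-membered ring holds three nitrogens and two carbons. Which bond is new? N3-N8 forms, and that bond closes the ring. Which bond is gone? None: every link of the reactant's chain stands in the product. Write the ring with localised double bonds, and N3-C4 and C9-N1 drop to single bonds and C4-C9 rises to a double bond. The energies are electronic, in the gas phase; a reaction energy is the difference between the minima at the two ends of the path; the two levels differ in how the energy is computed, not in the structures: the geometries are those of B3LYP-D3(BJ)/def2-SVP. This step's reaction energy reads -22.8 kcal/mol at M06-2X/def2-TZVP and -25.3 kcal/mol at ωB97M-V/def2-TZVP: a shift of -2.5 kcal/mol. In this class, with 38 steps counted, the shift has a median of -2.5 kcal/mol, eight of ten from -2.6 kcal/mol to -2.3 kcal/mol; among those counted, this step lies inside that span. For a further step in this class, take 2.5 kcal/mol off its reaction energy at M06-2X/def2-TZVP to estimate the one at ωB97M-V/def2-TZVP; 0.2 kcal/mol is the margin (how far that span reaches from its median); that margin is on the change of level alone. On this step -22.8 kcal/mol less 2.5 kcal/mol gives -25.3 kcal/mol, which is the value computed at ωB97M-V/def2-TZVP to the tenth.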